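What sits where in `COc1cccc([CH2:4][CH2:1][Se@:6](C)=[O:7])c1>>COc1cccc([CH:4]=[CH2:1])c1.C[Se:6][OH:7]`: C4 carries the aromatic ring, which has a methoxy group meta to the chain, and C1 carries selenium. As drawn, from left to right, this step is a selenoxide syn elimination. The reactant `COc1cccc([CH2:4][CH2:1][Se@:6](C)=[O:7])c1` is a two-carbon chain from that ring to Se6, with C4 and C1 both methylene carbons and H4 one of the two hydrogens on C4. Se6 is a stereocentre as drawn: it bears a methyl group, C1 and a doubly bonded oxygen, O7. Two bonds break, H4-C4 and C1-Se6, and one forms, H4-O7. C4-C1 rises to a double bond, Se6-O7 drops to a single bond, and the step gives two molecules. In `[CH2:1]=[CH:4]c1cccc(OC)c1` C4 and C1 are a vinyl group on the ring, with C4 bearing one hydrogen and C1 two. In `C[Se:6][OH:7]` Se6 bears the methyl group and O7, which is now a hydroxyl oxygen carrying the former H4. Geometries from B3LYP-D3(BJ)/def2-SVP; on them electronic energies in the gas phase, barriers from the reactant at its lowest located minimum. This step's barrier is 25.4 kcal/mol at M06-2X/def2-TZVP and 26.4 kcal/mol at ωB97M-V/def2-TZVP: it moves by +1.0 kcal/mol. In its class the 151 steps computed alike have a median move of +0.7 kcal/mol; between +0.4 kcal/mol and +1.1 kcal/mol fall eight of ten moves: this step lies inside that span. The barrier at ωB97M-V/def2-TZVP of a next step computed alike is estimated by its barrier at M06-2X/def2-TZVP with the class's median added, give or take 0.4 kcal/mol: for eight of ten or more of the counted steps the allowance was enough. With nothing added this step's barriers at M06-2X/def2-TZVP and at ωB97M-V/def2-TZVP lie 1.0 kcal/mol apart; adding the median gives 26.1 kcal/mol and leaves 0.3 kcal/mol: within the allowance. This step belongs to the 151 steps counted.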